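`C[N:1]=[C:5]=NC1CCCC1.C[C:3](=[O:8])[OH:4]`

Bonds to make and break, by label: N1-H4, C5-O8 and O4-H4, all in `C[N:1]=[C:5]=NC1CCCC1.C[C:3](=[O:8])[OH:4]>>C[NH:1]/[C:5](=N/C1CCCC1)[O:8][C:3](C)=[O:4]`. The step drawn here, read from left to right, is an addition of a carboxylic acid to a carbodiimide over a ring of six, giving the O-acylisourea. The carbodiimide carries a methyl group on N1 and a cyclopentyl group on its other nitrogen. C5 lies between those two nitrogens and is doubly bonded to each. The acid is acetic acid: C3 bears a methyl group, a double bond to O8 and a single bond to O4, and O4 carries H4. H4 passes from O4 to N1: O4-H4 breaks and N1-H4 forms. N1-C5 drops to a single bond, and N1 in the product carries the methyl group and the former H4. The oxygen that bonds to C5 is O8, the carbonyl oxygen of the acid, and C5-O8 forms there. O8-C3 drops to a single bond and C3-O4 rises to a double bond, and the two oxygens of the acid trade roles: O8 is now the link between C3 and C5, and O4 is the carbonyl oxygen of the product. In the product C5 has three neighbours: N1, O8 and the nitrogen with the cyclopentyl group. Barriers are heights above the separated molecules; the barriers told here are electronic energies, all at B3LYP-D3(BJ)/def2-SVP; nothing was optimised in a solvent model: the gas-phase geometries are kept, and the energy in such a model is computed on them as they are. From a conductor-like polarizable continuum model of acetonitrile to the SMD (solvation model based on density) continuum model of acetonitrile this step's barrier goes from 3.8 kcal/mol to 4.3 kcal/mol, and the shift is +0.5 kcal/mol. In the class as counted, 47 steps, this change of model moves the barrier by +0.9 kcal/mol in the median; +0.6 kcal/mol to +1.2 kcal/mol covers eight of ten steps; this step is one of the counted; it lies below that span. Turning to a further step of this class, the barrier in the SMD model of acetonitrile is estimated as the one in the conductor-like model of acetonitrile plus 0.9 kcal/mol, in most cases within 0.3 kcal/mol (so far does the span reach from its median); the margin is on the shift alone, not on how true either model is. Taking this step as the case, 3.8 kcal/mol plus 0.9 kcal/mol is 4.7 kcal/mol; in the SMD model of acetonitrile the calculation finds 4.3 kcal/mol, a distance of 0.4 kcal/mol, outside the margin; the barrier in the conductor-like model of acetonitrile, left as it is, lies 0.5 kcal/mol from the value computed in the SMD model of acetonitrile.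

How often such an estimate holds was counted on some computed cases of the class; for further cases it may hold less often.

For steps of this kind the more reliable ωB97M-V/def2-TZVP puts the gas-phase barrier about 6 kcal/mol higher than B3LYP-D3(BJ)/def2-SVP does.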